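`FC(F)(F)[C:6]#[C:2][CH2:7][B:8]1OCCO1.[CH2:1]=[O:9]`

Let us put three bonds on the board: C6-C1 and B8-O9 have to form and C7-B8 has to break, and the drawing we work from is `FC(F)(F)[C:6]#[C:2][CH2:7][B:8]1OCCO1.[CH2:1]=[O:9]>>FC(F)(F)[C:6](=[C:2]=[CH2:7])[CH2:1][O:9][B:8]1OCCO1`. The step drawn here, read from left to right, is a propargylboration of an aldehyde, in which the far end of the triple bond takes the carbonyl carbon over a ring of six. Partner A is `FC(F)(F)[C:6]#[C:2][CH2:7][B:8]1OCCO1`, which bears C2, C6, C7 and B8, and partner B is `[CH2:1]=[O:9]`, which bears C1 and O9.

Now we look at what stands around those atoms. C6 carries the trifluoromethyl group, C7 is a methylene between C2 and boron, and B8 sits in a five-membered ring with two oxygens of its own. The neighbouring bonds change as well: C2-C7 rises to a double bond, C6-C2 drops to a double bond and O9-C1 drops to a single bond. Walking from C6 through C2, C7, B8 and O9 to C1 and back to C6, we count a ring of six reacting atoms.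

Which way do electrons run between the two partners? The gap from the HOMO of partner B to the LUMO of partner A at B3LYP-D3(BJ)/def2-SVP, 7.6 eV, is larger than the gap from the HOMO of partner A to the LUMO of partner B at B3LYP-D3(BJ)/def2-SVP, 6.5 eV. A word on terms: by bond order is meant the Wiberg bond order in the IAO basis, by charge the IAO charge, at B3LYP-D3(BJ)/def2-SVP. What happens to the charge at the oxygen and at boron on the way to the saddle point? We read a charge of -0.36 e on O9 at the reactant end of the path beside a charge of -0.28 e on O9 at the transition state. For boron the pair is a charge of 0.51 e on B8 at the reactant end of the path and a charge of 0.50 e on B8 at the transition state.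

Now the saddle point itself: how long are the three bonds there? The optimised structure has 2.28 Å for C6-C1 and 1.56 Å for B8-O9 and 1.74 Å for C7-B8. How far has each one come? C6-C1 has covered 25% of the way to its product bond order, and B8-O9 has covered 59% of the way to its product bond order. C7-B8 has covered 28% of the way to its product bond order.

Does the loss of C7-B8 keep pace with either new bond? Along the path C6-C1 and C7-B8 change together, and along the path C7-B8 lags behind B8-O9. Is there an intermediate anywhere on this route? The path runs in two stages through a single transition state, with no minimum between them. Where does the saddle point lie between the two ends? On average the three forming and breaking bonds stand at 37% of their change in bond order at the transition state, and this is an early transition state. Which bond carries the motion across the saddle? The structure has a single imaginary frequency of 226i cm-1, and of the stretching of the three forming and breaking bonds in the imaginary mode, C6-C1 makes up 81%.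

That leaves the energies: how high is the climb, and where does the step end? The level is ωB97M-V/def2-TZVP//B3LYP-D3(BJ)/def2-SVP in the gas phase, the energies are given in electronic energy and a barrier is counted from the complex of the two partners, unless something else is named. The calculation gives a barrier of 11.3 kcal/mol at ωB97M-V/def2-TZVP//B3LYP-D3(BJ)/def2-SVP in the gas phase, in electronic energy, above the complex of the two partners. The step ends with a -42.3 kcal/mol reaction energy at ωB97M-V/def2-TZVP//B3LYP-D3(BJ)/def2-SVP in the gas phase, in electronic energy, between the minima at the two ends of the path.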